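Which bonds change when the diene and the thiocarbonyl compound below react, and what barrier does that step have?

In `C[C:3]([CH:2]=[CH2:4])=[CH2:1].C[C:5](c1ccccc1)=[S:6]>>C[C:3]1=[CH:2][CH2:4][C@@:5](C)(c2ccccc2)[S:6][CH2:1]1`, a methyl group sits on C3 of the diene, next to the reacting methylene end C1, while the other reacting end, the methylene C4, is joined to C2, which bears one hydrogen. C5 of the thiocarbonyl compound bears a methyl group and a phenyl group, and S6 is bonded to C5 alone.

The step drawn here, read from left to right, is a hetero-Diels-Alder reaction of a diene with a thiocarbonyl compound.

Two bonds form: C4-C5 forms between one end of the diene and the thiocarbonyl carbon, and C1-S6 forms between the other end and sulfur. C5-S6 drops to a single bond. In the diene, C4-C2 and C3-C1 each drop to a single bond, and C2-C3 rises to a double bond. At the saddle point the six reacting atoms form a ring, and its shape is exo, with the phenyl group as reference. The product is a six-membered ring containing sulfur, in which C5 is a stereocentre bearing methyl, phenyl, C4 and S6.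

One level throughout, B3LYP-D3(BJ)/def2-SVP, geometries and harmonic frequencies included; 298.15 K, ideal gases at 1 atm each; in this class two molecules meet at the saddle point; each barrier is taken from the separated molecules. To the electronic barrier are added the changes in zero-point energy and thermal enthalpy and the entropy term, which is minus the temperature times the change in entropy. A correction of +13.8 kcal/mol leads from this step's barrier of 7.7 kcal/mol in electronic energy to 21.5 kcal/mol in free energy. +13.3 kcal/mol is the entropy term by itself: where two molecules moved and turned freely, one unit does so at the saddle point, and the rest has become vibration. A median correction of +14.7 kcal/mol comes from 148 counted steps of the class; the range +13.8 kcal/mol to +15.8 kcal/mol covers four of five; the step told here lies at the lower end of that range. The rule to carry over: electronic barrier plus 14.7 kcal/mol gives the barrier in free energy, within 1.1 kcal/mol for at least four in five counted steps. On this step the rule predicts 22.4 kcal/mol, the calculation finds 21.5 kcal/mol, 0.9 kcal/mol away, inside the margin.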